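`C[CH:5]=[CH2:6].O[N:1]=[N+:8]=[N-:9]`

Let us start with the bonds. Two new bonds have to be made, C5-N9 forms and C6-N1 forms, and as drawn nothing is broken outright. The alkene partner is `C[CH:5]=[CH2:6]`: C5 carries the methyl group, C6 is the methylene end. The other partner is `O[N:1]=[N+:8]=[N-:9]`, a chain of three nitrogens in which N1 bears the hydroxyl group, N8 sits in the middle with the formal positive charge, and N9 is the terminal atom with the formal negative charge. The product is `C[CH:5]1[N:9]=[N:8][N:1](O)[CH2:6]1`. We count the ring: C5, N9, N8, N1, C6, so five atoms, and all five are the reacting atoms. Inside the ring, C5-C6 drops to a single bond, N1-N8 drops to a single bond, and the formal charges on N8 and N9 are gone in the drawn product. The methyl-bearing carbon ends up next to N9, and the methylene carbon next to the nitrogen that holds the hydroxyl group.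

What do we want to know? Where on the way does the transition state lie? How high is it? Is there one stage or are there several? And how do the two new bonds stand at given points of the way?

We need conventions before any value goes on the board. For the energies, unless something else is named, an energy here is an electronic energy at B3LYP-D3(BJ)/def2-SVP in the gas phase, and a barrier is counted from the complex of the two partners. For the bonds, bond orders are Wiberg bond orders in the IAO basis.

On the shape of the way, the calculation gives that the path has a single stage. As to the place of the saddle point, the transition state comes at 40% of the stretch of the path in which the bonds change, and judged by how far the bond changes have come, the transition state is early. For its height the calculation gives a barrier in electronic energy above the complex of the two partners at B3LYP-D3(BJ)/def2-SVP in the gas phase that comes to 14.4 kcal/mol. On the same geometries, the second method gives a barrier in electronic energy above the complex of the two partners at ωB97M-V/def2-TZVP//B3LYP-D3(BJ)/def2-SVP in the gas phase that comes to 18.0 kcal/mol.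

Now we walk along. We stop just beyond the saddle point and look at the two gaps between carbon and nitrogen, one at each end of the alkene. The calculation finds that at 49% of the stretch of the path in which the bonds change the electronic energy at B3LYP-D3(BJ)/def2-SVP in the gas phase is 13.5 kcal/mol above the complex of the two partners, with C5-N9 at 2.09 Å (bond order 0.42), C6-N1 at 2.12 Å (0.39).

When does each new bond reach the middle of its own change? According to the calculation, C5-N9 reaches half of its change at 54% of the stretch of the path in which the bonds change, and C6-N1 reaches half of its change at 57% of that stretch.

What remains is the product end. There we look at the same two contacts again, now as ring bonds, and at the energy relative to where we began. The calculation finds that at 98% of the stretch of the path in which the bonds change the electronic energy at B3LYP-D3(BJ)/def2-SVP in the gas phase is -19.8 kcal/mol above the complex of the two partners, with C5-N9 at 1.57 Å (bond order 0.92), C6-N1 at 1.60 Å (0.89).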